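Each ketene, `O=[C:5]=[CH:7]F` in the fluoro member and `O=[C:5]=[CH:7]Br` in the bromo member, carries one halogen and one hydrogen on its terminal carbon C7, and C7 is bonded to the central carbon C5. The other reactant in both is the aldehyde `CC(C)(C)OC[CH:3]=[O:1]`, whose carbonyl carbon C3 bears a tert-butoxymethyl arm. Two bonds form, C7-C3 and C5-O1, while C7-C5 and C3-O1 each drop to a single bond. The product of each member is a four-membered lactone. The one change sits on an atom that gains a bond, directly beside C5, the other ketene atom that gains one.

From the structures one would expect either halogen to pull electron density away from C5 and to make that carbon more electrophilic. The forecaster reasoned that fluorine would do this more strongly and would also destabilise the ketene ground state. Bromine on C7 should demand more room on the approach to C3. The forecaster judged that the polarizability of bromine would narrow this advantage of fluorine but would not reverse it. The forecaster expected the fluoro member to have the lower barrier, and it guessed a figure for the gap.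

The level is ωB97M-V/def2-TZVP//B3LYP-D3(BJ)/def2-SVP in the gas phase and the energies are given in electronic energy, unless something else is named; a barrier is counted from the separated molecules. The blind forecast that the fluoro member would have the lower barrier holds: the barrier in electronic energy above the separated molecules at ωB97M-V/def2-TZVP//B3LYP-D3(BJ)/def2-SVP in the gas phase for the bromo member, 17.6 kcal/mol, is higher than that for the fluoro member, 10.9 kcal/mol. Across the pair, the barrier in electronic energy above the separated molecules at ωB97M-V/def2-TZVP//B3LYP-D3(BJ)/def2-SVP in the gas phase of the bromo member lies 6.7 kcal/mol above that of the fluoro member. The blind forecast of 2.0 kcal/mol for the gap by which the fluoro member would lie below the other, both barriers taken in electronic energy above the separated molecules at ωB97M-V/def2-TZVP//B3LYP-D3(BJ)/def2-SVP in the gas phase, came out 4.7 kcal/mol too small.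

The halogen sits on C7. At that carbon the new bond runs to C3, and C7-C3 at the transition state of the fluoro member, 2.32 Å, is longer than that bond at the transition state of the bromo member, 2.26 Å. The other forming bond starts at C5, the neighbour of C7, and C5-O1 at the transition state of the fluoro member, 1.88 Å, is longer than that bond at the transition state of the bromo member, 1.83 Å. By bond order is meant the Wiberg bond order in the IAO basis, at B3LYP-D3(BJ)/def2-SVP. Counted this way, the two members are about the same in the mean share of their change in bond order that the two forming bonds have made and the synchronicity, all at the transition state. The transition state is early in both members.

At the end of the step, with the lactones formed, the reaction energy in electronic energy between the separate, relaxed molecules of the two sides at ωB97M-V/def2-TZVP//B3LYP-D3(BJ)/def2-SVP in the gas phase for the fluoro member, -46.8 kcal/mol, is lower than that for the bromo member, -38.3 kcal/mol. The geometries come with barriers of their own, and the barrier in electronic energy above the separated molecules at B3LYP-D3(BJ)/def2-SVP in the gas phase for the fluoro member, 6.6 kcal/mol, is lower than that for the bromo member, 13.6 kcal/mol.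

Which way does the C7-C3 distance at the transition state go with the barrier?

In this pair the lower barrier in electronic energy above the separated molecules at ωB97M-V/def2-TZVP//B3LYP-D3(BJ)/def2-SVP in the gas phase goes with the longer C7-C3 distance at the transition state.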